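`[H]/N=N\[C:4](=O)[NH:1][CH3:8]`

Three substituents sit on the carbonyl carbon C4 of `[H]/N=N\[C:4](=O)[NH:1][CH3:8]`: the carbonyl oxygen, a diazenyl group with a hydrogen on its terminal nitrogen, and the amide nitrogen N1. N1 carries one hydrogen and the methyl carbon C8, and C8 carries three hydrogens, of which H8 is the one that moves. The molecule is the methyl amide of diazenecarboxylic acid, with no ring anywhere in it.

The step as drawn is `[H]/N=N\[C:4](=O)[NH:1][CH3:8]>>[NH:1]=[CH2:8].[H]/N=N\[CH:4]=O`. Its class: steps of two public data sets, computed anew, in which bonds between the same elements form, break and change their order in the same pattern.

Which bonds are lost? Two, and both are single bonds. C8-H8 breaks on the methyl carbon, and N1-C4 breaks between the amide nitrogen and the carbonyl carbon. One molecule therefore comes apart into two.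

Where does H8 end up? It goes to the carbonyl carbon: C4-H8 forms in the same step. The hydrogen on N1, the two remaining hydrogens on C8 and the hydrogen on the terminal nitrogen stay where they are drawn. The carbonyl oxygen and the diazenyl group stay on C4, and the nitrogen-nitrogen double bond is drawn the same on both sides.

What shape do the reacting atoms take at the saddle point? H8, C4, N1 and C8 are the atoms whose bonds change, and at the saddle point the reacting atoms form a ring of four atoms.

What is new in the products? C8-N1 rises to a double bond, which gives methanimine, `[CH2:8]=[NH:1]`. The other product, `[H]/N=N\[CH:4]=O`, is a formyl compound: C4 now bears the former H8 where N1 stood.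

Both barriers are electronic energies in the gas phase, counted from the minimum at the reactant end of the path, on geometries from B3LYP-D3(BJ)/def2-SVP. This step's barrier is 95.7 kcal/mol at M06-2X/def2-TZVP and 95.6 kcal/mol at ωB97M-V/def2-TZVP: it moves by -0.1 kcal/mol. Eight of ten of the 86 steps of its class computed alike show a move between -2.0 kcal/mol and -0.3 kcal/mol, with a median of -1.1 kcal/mol: this step lies over the upper end of that span. What to allow for on a next step of this class computed alike: 0.9 kcal/mol around the barrier at M06-2X/def2-TZVP with the class's median added, as in eight of ten or more of these steps. For this step the sum is 94.6 kcal/mol and the barrier at ωB97M-V/def2-TZVP 95.6 kcal/mol: 1.0 kcal/mol apart, outside the allowance; without the median added the miss is 0.1 kcal/mol; this step is one of the 86 steps counted.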